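In the drawing `CC(C)O[C:4](=[O:6])[CH:3]=[C:9]=[O:2].c1csc([CH:5]=[O:10])c1>>CC(C)O[C:4]1=[CH:3][C:9](=[O:2])[O:10][C@@H:5](c2cccs2)[O:6]1`, an isopropoxy group and the doubly bound O6 sit on C4, one hydrogen sits on the neighbouring C3, and the aldehyde carbon C5 carries a thiophene ring and a hydrogen. As drawn, from left to right, this step is a [4+2] cycloaddition of an alpha-oxoketene with a carbonyl compound to a 1,3-dioxin-4-one.

The ketene `CC(C)O[C:4](=[O:6])[CH:3]=[C:9]=[O:2]` holds a chain of three carbons, C4, C3 and C9. C4 is the carbon of an isopropyl ester, with O6 as its carbonyl oxygen; C3 is a methine carbon; C9 is the ketene carbon, doubly bound to both C3 and O2. The carbonyl compound `[O:10]=[CH:5]c1cccs1` is an aldehyde on a thiophene ring: C5 is joined to the ring carbon next to sulfur, and O10 is its carbonyl oxygen. Four atoms of the ketene are reacting atoms, O6, C4, C3 and C9, and two of the aldehyde, C5 and O10.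

Two bonds form between the molecules. O6-C5 forms, joining the ester oxygen to the aldehyde carbon, and C9-O10 forms, joining the ketene carbon to the aldehyde oxygen. Along the chain, O6-C4 drops to a single bond, C4-C3 rises to a double bond, and C3-C9 drops to a single bond. In the aldehyde, C5-O10 drops to a single bond. O2 is drawn doubly bound to C9 on both sides of the arrow.

The product `CC(C)O[C:4]1=[CH:3][C:9](=[O:2])[O:10][C@@H:5](c2cccs2)[O:6]1` holds a new six-membered ring of four carbons and two oxygens. In it C5 bears O6, O10, a hydrogen and the thiophene ring, C4 bears O6 and the isopropoxy oxygen, and C9 bears O10 and O2.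

Barriers from the separated molecules, in electronic energy, in the gas phase, on geometries optimised at B3LYP-D3(BJ)/def2-SVP. Between B3LYP-D3(BJ)/def2-SVP and ωB97M-V/def2-TZVP this step's barrier moves by +6.0 kcal/mol: from 2.3 kcal/mol to 8.3 kcal/mol. Of its class 43 steps are computed alike: for them that move has a median of +4.6 kcal/mol, and eight of ten lie between +3.7 kcal/mol and +5.6 kcal/mol: this step lies over the upper end of that span. Add the class's median to a barrier at B3LYP-D3(BJ)/def2-SVP: in eight of ten or more of these steps the sum lay within 1.0 kcal/mol of the barrier at ωB97M-V/def2-TZVP; on a next step of the class allow for as much. For this step the sum is 6.9 kcal/mol and the barrier at ωB97M-V/def2-TZVP 8.3 kcal/mol: 1.4 kcal/mol apart, outside the allowance.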